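`c1ccc([C:1]#[N+:7][CH2-:6])cc1.[CH:2]#[CH:5]`

Every member of this series carries the same three-atom unit, a nitrile ylide. A methylene carbon, C6, bears a formal negative charge. Next to it stands N7 with a formal positive charge, and N7 is joined by a drawn triple bond to C1. The one thing that differs from member to member is the group on C1. For the phenyl member the whole change is drawn as `c1ccc([C:1]#[N+:7][CH2-:6])cc1.[CH:2]#[CH:5]>>c1ccc([C:1]2=[N:7][CH2:6][CH:5]=[CH:2]2)cc1`. The partner in all five is acetylene, `[CH:2]#[CH:5]`, whose two carbons are C2 and C5, each with one hydrogen.

Two bonds form, C1-C2 and C6-C5. The ylide thus uses its two outer atoms, and N7 stands between them in the new ring. The product as drawn is a five-membered ring that holds one carbon-nitrogen double bond, one carbon-carbon double bond and one methylene group. Read around that ring, the atoms run C1, N7, C6, C5, C2. C2-C5 is drawn triple in acetylene and double in the product. In every product the varied group stays on C1, which is then a ring carbon double-bonded to N7.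

The members fall into two groups as drawn. The tert-butyl member, `[CH2-:6][N+:7]#[C:1]C(C)(C)C`, has a saturated carbon bonded to C1, and that carbon bears three methyl groups. The other four have a benzene ring joined directly to C1. In `[CH2-:6][N+:7]#[C:1]c1ccccc1` the ring position opposite C1 bears hydrogen, and `[CH2-:6][N+:7]#[C:1]c1ccc(OC)cc1` has a methoxy group at that position. The same place holds a fluorine atom in `[CH2-:6][N+:7]#[C:1]c1ccc(F)cc1` and a nitro group in `[CH2-:6][N+:7]#[C:1]c1ccc([N+](=O)[O-])cc1`. Among these four the difference therefore stands on the ring, at the carbon opposite the bond to C1. C2, C5, C6 and N7 carry the same neighbours in all five reactant pairs, apart from the group at the far side of C1.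

From the structures alone, the forecaster reasoned that the barrier should depend on how reactive the dipole is and on how much it must bend to reach the ring-forming geometry. The forecaster pictured the ylide as an electron-rich partner that would push its high-lying filled orbital into the empty orbital of the alkyne. Anything that spread the charge of the dipole should then stabilise the reactant and make it less eager to bond. An aryl group on C1 was expected to do this by conjugating with the three-atom system. The forecaster argued that the nitro group would delocalise the charge the most and would give the highest barrier of the set. Fluorine was expected to be mildly withdrawing and to place its member a little above phenyl. The methoxy group should donate into the ring and should raise the filled orbital, which would bring its barrier below that of phenyl. The tert-butyl group was expected to be unable to conjugate at all. The forecaster reasoned that this alkyl ylide would keep its charge localised and would already be bent toward the needed geometry, and it judged that this member would have the lowest barrier of all.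

Unless something else is named, barriers are counted from the separated molecules and given in electronic energy, in the gas phase, at ωB97M-V/def2-TZVP//B3LYP-D3(BJ)/def2-SVP. Concerning the five barriers, the blind forecast that the barriers would rise in the order the tert-butyl member, the 4-methoxyphenyl member, the phenyl member, the 4-fluorophenyl member and the 4-nitrophenyl member stays open: the calculation does not settle it: in rising order of the barrier in electronic energy above the separated molecules at ωB97M-V/def2-TZVP//B3LYP-D3(BJ)/def2-SVP in the gas phase: the tert-butyl member, 6.7 kcal/mol, and the 4-nitrophenyl member, 7.2 kcal/mol, and the phenyl member, 7.3 kcal/mol, and the 4-methoxyphenyl member, 7.4 kcal/mol, and the 4-fluorophenyl member, 7.5 kcal/mol, about the same. Across the series the calculation gives a range of 0.8 kcal/mol between the lowest and the highest value of the barrier in electronic energy above the separated molecules at ωB97M-V/def2-TZVP//B3LYP-D3(BJ)/def2-SVP in the gas phase in the series.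

Which reaction energy belongs to each member? Ring closure with the saturated group on C1 comes with a reaction energy for the tert-butyl member of -98.0 kcal/mol in electronic energy between the separate, relaxed molecules of the two sides at ωB97M-V/def2-TZVP//B3LYP-D3(BJ)/def2-SVP in the gas phase. Among the members with a benzene ring, the calculation has a reaction energy for the phenyl member of -97.7 kcal/mol in electronic energy between the separate, relaxed molecules of the two sides at ωB97M-V/def2-TZVP//B3LYP-D3(BJ)/def2-SVP in the gas phase. For the ring bearing fluorine there is a reaction energy for the 4-fluorophenyl member of -97.5 kcal/mol in electronic energy between the separate, relaxed molecules of the two sides at ωB97M-V/def2-TZVP//B3LYP-D3(BJ)/def2-SVP in the gas phase. The ring bearing the methoxy group goes with a reaction energy for the 4-methoxyphenyl member of -96.9 kcal/mol in electronic energy between the separate, relaxed molecules of the two sides at ωB97M-V/def2-TZVP//B3LYP-D3(BJ)/def2-SVP in the gas phase. The ring bearing the nitro group comes with a reaction energy for the 4-nitrophenyl member of -99.1 kcal/mol in electronic energy between the separate, relaxed molecules of the two sides at ωB97M-V/def2-TZVP//B3LYP-D3(BJ)/def2-SVP in the gas phase.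

The saddle point itself remains to be looked at. By bond order is meant the Wiberg bond order in the IAO basis, at B3LYP-D3(BJ)/def2-SVP. The transition state is early in all five members. On the geometry of that point, in rising order of the length of C1-C2 at the transition state: the 4-nitrophenyl member, 2.41 Å; the 4-methoxyphenyl member, 2.46 Å, and the phenyl member, 2.46 Å, and the tert-butyl member, 2.46 Å, and the 4-fluorophenyl member, 2.47 Å, about the same. Bond orders add a second view, where C1-C2 has covered 18% of the way to its product bond order at the transition state of the phenyl member, and C6-C5 has covered 20% of the way to its product bond order. C6-C5 and C1-C2 are about equally far along at the transition state of the phenyl member. Turning to the saturated group on C1, C1-C2 has covered 18% of the way to its product bond order at the transition state of the tert-butyl member, and C6-C5 has covered 20% of the way to its product bond order. Among the substituted rings, on average the two forming bonds stand at 19% of their change in bond order at the transition state of the 4-nitrophenyl member, and on average the two forming bonds stand at 19% of their change in bond order at the transition state of the 4-methoxyphenyl member.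

How evenly do the two new bonds develop? Evenness has its own measure, with a synchronicity of 0.94 at the transition state of the tert-butyl member beside a synchronicity of 0.95 at the transition state of the phenyl member. The three rings with a group opposite C1 carry a synchronicity of 0.95 at the transition state of the 4-methoxyphenyl member, a synchronicity of 0.95 at the transition state of the 4-nitrophenyl member and a synchronicity of 0.94 at the transition state of the 4-fluorophenyl member.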